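Let us take this case slowly, and begin with what the forecaster could see and what not. It saw the drawn structures, the list of bonds that change and what was asked. It saw no number of the calculation. You are in the same position for a moment, so look at the reaction: `C/[C:1]([C:9]#N)=[C:4](\N)[N:2](N)N>>C[C:1]#[C:4]N.N#[C:9][N:2](N)N`.

What do the drawings tell you? In the reactant `C/[C:1]([C:9]#N)=[C:4](\N)[N:2](N)N` the carbon C1 carries a methyl group and the cyano carbon C9. Its neighbour C4 carries an amino group and the nitrogen N2, which bears two amino groups of its own. On the product side there are two molecules, `C[C:1]#[C:4]N` and `N#[C:9][N:2](N)N`. Compare the pictures bond by bond. C1-C9 breaks. N2-C4 breaks. N2-C9 forms. The link between C4 and C1 is drawn double in the reactant and triple in the product. The reacting atoms C1, C4, N2 and C9 form a ring of four atoms at the transition state.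

How did the forecaster get from there to numbers? The forecaster reasoned that a four-membered ring of this kind would be an unfavourable arrangement for a thermal step, so it expected a very high barrier. It thought that the lone pair on N2 could reach for C9, and that the amino group remaining on C4 could support positive character there. These features should bring the barrier down somewhat, in the forecaster's view, though the barrier would stay very high.

And the look of the transition state? The forecaster assumed that the fragmentation would cost a great deal of energy, so the transition state should be late. It expected C1-C9 to be substantially stretched there. It argued that the cyano group could offer its pi system to N2, so that N2-C9 should be close to a bonding distance, somewhat beyond the product's value.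

The saddle point and the energies are the RGD1 data set's: electronic energies at B3LYP-D3/TZVP in the gas phase, each side as the set optimised it, each molecule on its own. The set assigned the saddle point to this reaction with a trained classifier and reports no path followed from it at a DFT level. Bond orders (Wiberg, IAO basis) and IAO charges are ours, at B3LYP-D3(BJ)/def2-SVP on the set's geometries.

Now take the geometry, one bond at a time. For the forming bond the optimised saddle point has an N2-C9 distance of 1.54 Å at the transition state. On that length: the forecast of 1.60 Å for N2-C9 is 0.06 Å longer than the calculated value and counts as a hit. What about the cyano group's old attachment? The same structure shows a C1-C9 distance of 1.54 Å. The forecast of 2.10 Å for C1-C9 is 0.56 Å longer than the calculated value. The third side of the ring is an N2-C4 distance of 2.25 Å.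

Lengths are one measure; the bond orders give you another. You find N2-C9 with a bond order of 0.79 and C1-C9 with a bond order of 0.85. Set the two breaking bonds side by side: the bond order of N2-C4 at the transition state, 0.26, is smaller than that of C1-C9, 0.85. The carbon-carbon link of the ring appears as C4-C1 with a bond order of 1.89 at the transition state.

How far has each bond come? As shares of the change: N2-C9 has made 66% of its change in bond order, and C1-C9 has made 23% of its change in bond order. For the other breaking bond, N2-C4 has made 75% of its change in bond order. N2-C9 is further along than C1-C9 at the transition state. On average the three forming and breaking bonds stand at 55% of their change in bond order at the transition state. As for where the saddle point stands between the two sides, the blind forecast that the transition state would be late does not hold: the transition state is central.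

That leaves the energies. The fragmentation comes with a 58.0 kcal/mol reaction energy. For the way back the calculation gives a reverse barrier of 27.5 kcal/mol above the separate products. And how high is the forward climb? The computed answer is a barrier above the reactant that comes to 85.5 kcal/mol. Against this value, the blind forecast of 90.0 kcal/mol for the barrier lies 4.5 kcal/mol over the calculated value.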